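`c1(ccnc(n1)N[C@H]1[CH2:5][N:2]([CH2:4]C1)[C:1]([CH3:3])=[O:6])-c1c(-c2ccccc2)noc1C(F)(F)F` is molecule A: from the trifluoromethyl group the drawing passes along an isoxazole ring that also bears a phenyl group, then to a pyrimidine ring, then through an amine nitrogen to a pyrrolidine ring, whose nitrogen N2 carries the acetyl group of C1, O6 and the methyl carbon C3. `C1C(C)C[CH2:12][N:9]([CH2:8]1)[C:11](=[O:7])[c:10]1c(C)nc(-c2n(c(C)c(S(=O)(Nc3noc(C)c3)=O)c2)C)s1` is molecule B: from the methyl group on its isoxazole ring the drawing passes through a sulfonamide to a pyrrole ring with methyl groups on nitrogen and carbon, then to a thiazole ring with its own methyl group, whose ring carbon C10 holds the carbonyl carbon C11, with O7 on C11 and N9 of a methylpiperidine ring on its other side. Behind energies and coordinates stands a neural network potential, OrbMol v2. At the moving part each carbonyl carbon holds an oxygen and a ring nitrogen, and each nitrogen has two ring carbons as its other neighbours; C1 bears a methyl group and N2 sits in a pyrrolidine ring, whereas C11 bears a thiazole ring and N9 sits in a piperidine ring. In each the step is a rotation around the carbon-nitrogen bond of a tertiary amide. In the acetyl compound the turning bond is C1-N2. At the start C5 of molecule A stands on the side of O6, and at the end C4 does. At the transition state the torsion O6-C1-N2-C4 of molecule A comes to 58°; it is about 180° at the start and about 0° at the end, and the torsion O6-C1-N2-C5 of molecule A reads -59° at the saddle point, against about 0° at the start and about 180° at the end. At the transition state C5 and C4 of molecule A straddle the carbonyl plane and lean toward O6. C1-N2 of molecule A is 1.36 Å at the start, 1.44 Å at the transition state and 1.36 Å at the end, and the angle sum at N2 of molecule A goes from 360° at the start to about 330° in the transition structure and to 360° at the end. At the saddle point C1-O6 of molecule A comes to 1.20 Å; it is 1.22 Å at the start and 1.22 Å at the end, and C1-C3 of molecule A moves from 1.51 Å through 1.50 Å in the transition structure to 1.51 Å. The potential approximates ωB97M-V in def2-TZVPD. In the thiazole compound the turning bond is C11-N9. C8 and C12 of molecule B are alike in the drawing, so any gap between the ends comes from the shape of the rest. C8 and C12 of molecule B trade places: C8 is on the side of O7 at the start, C12 at the end. The dihedral angle O7-C11-N9-C8 of molecule B moves from about 10° through 63° in the transition state to about -175°, and at the start the torsion O7-C11-N9-C12 of molecule B is about -160°, at the transition state -62°, at the end about -10°. At the saddle point both groups on N9 of molecule B lean toward O7, one on each face of the carbonyl plane. At the start C11-N9 of molecule B is 1.36 Å, at the saddle point 1.44 Å, at the end 1.36 Å, and the sum of the three bond angles at N9 of molecule B reads about 335° at the transition state, against 359° at the start and 359° at the end. C11-O7 of molecule B goes from 1.22 Å at the start to 1.21 Å in the transition state and to 1.22 Å at the end, and C11-C10 of molecule B moves from 1.49 Å through 1.46 Å at the saddle to 1.50 Å. The group joined through C10-C11 of molecule B turns as well. Barriers start from the starting form, in gas-phase electronic energy. The step takes a climb of 16.7 kcal/mol to the saddle point for molecule A and a climb of 11.6 kcal/mol to the saddle point for molecule B. Each barrier comes from one starting conformer only. End minus start of molecule A is 0.5 kcal/mol, too little to call one the lower. Each molecule has a single located saddle point here, and others may exist. Counted from the start, the final form of molecule B is 1.8 kcal/mol higher, which leaves a return barrier of molecule B of 9.8 kcal/mol. From molecule B to molecule A the barrier goes up by 5.1 kcal/mol. The comparison sets an acetyl group on a pyrrolidine ring against a thiazole carbonyl group on a piperidine ring. The molecules differ in more than the groups next to the axis.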